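What has to be known before anything is claimed? Start with what the paths share. All four begin from the same two molecules: the diene `c1csc(/[CH:7]=[CH:1]/[CH:4]=[CH2:9])c1`, with a thiophene ring on C7 and a methylene end at C9, and the dienophile `COC(=O)[CH:2]=[CH2:3]`, with the ester group on C2 and a methylene end at C3. Each path joins them through two new carbon-carbon bonds, and a six-membered carbon ring closes. C4-C1 rises to a double bond, while C9-C4, C1-C7 and C3-C2 each drop to a single bond.

Where, then, is the fork? The two molecules can meet in two orientations. One is drawn here: `c1csc(/[CH:7]=[CH:1]/[CH:4]=[CH2:9])c1.COC(=O)[CH:2]=[CH2:3]>>COC(=O)[C@H:2]1[C@H:7](c2cccs2)[CH:1]=[CH:4][CH2:9][CH2:3]1`. In it, C9-C3 and C7-C2 form, and the carbons bearing the ester group and the thiophene ring end up adjacent in the new ring. That is the ortho connection. The other is drawn here: `c1csc(/[CH:7]=[CH:1]/[CH:4]=[CH2:9])c1.COC(=O)[CH:2]=[CH2:3]>>COC(=O)[C@H:2]1[CH2:9][CH:4]=[CH:1][C@H:7](c2cccs2)[CH2:3]1`. In it, C9-C2 and C7-C3 form, and C3 stands in the new ring between those two carbons. That is the meta connection.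

Each connection also goes by a second name: endo, where the methoxycarbonyl group on the dienophile points towards the diene's two inner carbons, and exo, where it points away from them. Four products result: exo ortho `COC(=O)[C@@H]1CCC=C[C@H]1c1cccs1`, exo meta `COC(=O)[C@H]1CC=C[C@H](c2cccs2)C1`, endo meta `COC(=O)[C@H]1CC=C[C@@H](c2cccs2)C1` and endo ortho `COC(=O)[C@@H]1CCC=C[C@@H]1c1cccs1`.

What remains open? How long are the two new bonds at each transition state? What barrier does each path have? Do ortho and meta, or endo and exo, separate those barriers at all?

Take the geometries, one at a time. One optimised structure has 2.04 Å for C9-C3 and 2.58 Å for C7-C2 at the transition state of the exo ortho path. With the other pair of bonds, the calculation shows 2.27 Å for C9-C2 and 2.18 Å for C7-C3 at the transition state of the exo meta path. The same pair appears again with 2.25 Å for C9-C2 and 2.19 Å for C7-C3 at the transition state of the endo meta path. The ortho pair returns with 2.03 Å for C9-C3 and 2.58 Å for C7-C2 at the transition state of the endo ortho path.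

Lengths describe a structure, and a barrier has to be asked for separately. A word on energies comes ahead of it: energies are given in electronic energy at ωB97M-V/def2-TZVP//B3LYP-D3(BJ)/def2-SVP in the gas phase and a barrier is counted from the separated molecules, unless something else is named. Now the four barriers. In rising order of the barrier in electronic energy above the separated molecules at ωB97M-V/def2-TZVP//B3LYP-D3(BJ)/def2-SVP in the gas phase: the endo ortho path, 15.1 kcal/mol, and the exo ortho path, 15.4 kcal/mol, about the same; the endo meta path, 17.3 kcal/mol, and the exo meta path, 17.3 kcal/mol, about the same.

Can the two ortho paths be told apart? The barrier in electronic energy above the separated molecules at ωB97M-V/def2-TZVP//B3LYP-D3(BJ)/def2-SVP in the gas phase of the exo ortho path and that of the endo ortho path lie 0.3 kcal/mol apart, which counts as about the same. For that pair, the endo ortho path and the exo ortho path lie too close to name a winner. What stands between the ortho and meta connections? Within the endo pair, the barrier in electronic energy above the separated molecules at ωB97M-V/def2-TZVP//B3LYP-D3(BJ)/def2-SVP in the gas phase of the endo ortho path lies 2.2 kcal/mol below that of the endo meta path. Across the other pairing, the barrier in electronic energy above the separated molecules at ωB97M-V/def2-TZVP//B3LYP-D3(BJ)/def2-SVP in the gas phase of the endo ortho path lies 2.2 kcal/mol below that of the exo meta path. For the whole set of paths, the calculation finds a range of 2.2 kcal/mol between the lowest and the highest value of the barrier in electronic energy above the separated molecules at ωB97M-V/def2-TZVP//B3LYP-D3(BJ)/def2-SVP in the gas phase in the series.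

What can be said of the transition states themselves? The next questions need their terms: charges are IAO charges and bond orders are Wiberg bond orders in the IAO basis, at B3LYP-D3(BJ)/def2-SVP. How far along is each path at its saddle point? The transition state is early in all four paths. Do the two new bonds keep pace with each other? At the transition state of the endo ortho path, C9-C3 is further along than C7-C2. The exo partner of that path gives a matching answer: at the transition state of the exo ortho path, C7-C2 is less advanced than C9-C3. On the meta side, C7-C3 and C9-C2 are about equally far along at the transition state of the endo meta path.

Which charge does the carbon bearing the ester group carry in the two endo structures? The optimised geometries have a charge of -0.19 e on C2 at the transition state of the endo meta path, beside a charge of -0.21 e on C2 at the transition state of the endo ortho path.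

What lies at the far end of each path? One product comes to a reaction energy of -43.8 kcal/mol in electronic energy between the separate, relaxed molecules of the two sides at ωB97M-V/def2-TZVP//B3LYP-D3(BJ)/def2-SVP in the gas phase on the exo ortho path. Next comes a reaction energy of -42.9 kcal/mol in electronic energy between the separate, relaxed molecules of the two sides at ωB97M-V/def2-TZVP//B3LYP-D3(BJ)/def2-SVP in the gas phase on the exo meta path. Then comes a reaction energy of -44.2 kcal/mol in electronic energy between the separate, relaxed molecules of the two sides at ωB97M-V/def2-TZVP//B3LYP-D3(BJ)/def2-SVP in the gas phase on the endo meta path. The fourth product comes to a reaction energy of -43.4 kcal/mol in electronic energy between the separate, relaxed molecules of the two sides at ωB97M-V/def2-TZVP//B3LYP-D3(BJ)/def2-SVP in the gas phase on the endo ortho path.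

One check is left: what do the barriers look like at the level of the geometries? There the calculation has a barrier on the endo ortho path of 6.9 kcal/mol in electronic energy above the separated molecules at B3LYP-D3(BJ)/def2-SVP in the gas phase. Beside it stands a barrier on the exo ortho path of 7.7 kcal/mol in electronic energy above the separated molecules at B3LYP-D3(BJ)/def2-SVP in the gas phase. Then comes a barrier on the endo meta path of 11.6 kcal/mol in electronic energy above the separated molecules at B3LYP-D3(BJ)/def2-SVP in the gas phase. The fourth entry is a barrier on the exo meta path of 11.9 kcal/mol in electronic energy above the separated molecules at B3LYP-D3(BJ)/def2-SVP in the gas phase.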